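Before any number is trusted, what do the drawn structures alone say? The reactant `O=[C:6]([C:8]1=[N:3]N1)[CH2:9][OH:1]` is a ketone. Its carbonyl carbon C6 carries two groups: on one side the methylene carbon C9, which bears the hydroxyl oxygen O1 with its hydrogen H1, and on the other side C8, a member of a three-membered ring made of one carbon and two nitrogens. Within that small ring C8 is drawn with a double bond to N3, and the second nitrogen carries a hydrogen.

What has to happen to reach the products `[O:1]=[CH2:9]` and `O=[C:6]=[C:8]1N[NH:3]1`? H1 changes its partner: O1-H1 breaks and N3-H1 forms. The carbon chain is cut, for C9-C6 breaks. C9-O1 rises to a double bond, which releases formaldehyde. C8-C6 rises to a double bond, which leaves a ketene unit on the small ring. C8-N3 drops to a single bond, so both ring nitrogens end up bearing a hydrogen. At the saddle point the reacting atoms form a ring of six atoms: O1, H1, N3, C8, C6 and C9.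

That much is bookkeeping. How high is the saddle point above the reactant, and on which structures does the answer rest? The saddle point and the minima on both sides of it were optimised at B3LYP-D3(BJ)/def2-SVP in the gas phase; every other level is a single point on those same structures. A convention is needed before any energy is quoted: what follows is electronic energy at B3LYP-D3(BJ)/def2-SVP in the gas phase wherever nothing else is named, with each barrier counted from the minimum at the reactant end of the path.

What does the climb cost at the level that produced the geometries, and what do the other levels make of it? According to the calculation, on the geometries optimised at B3LYP-D3(BJ)/def2-SVP, the saddle point's and those of the minima on both sides, the barrier in electronic energy above the minimum at the reactant end of the path in the gas phase comes to 33.9 kcal/mol at B3LYP/def2-SVP, 40.0 kcal/mol at M06-2X/def2-TZVP, 41.4 kcal/mol at ωB97M-V/def2-TZVP and 32.9 kcal/mol at B3LYP-D3(BJ)/def2-SVP.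

A sceptic then asks where the path ends, and whether the two fragments lie above or below the starting ketone. At the geometries' own level the calculation gives a reaction energy of 21.5 kcal/mol in electronic energy between the minima at the two ends of the path at B3LYP-D3(BJ)/def2-SVP in the gas phase. With the dispersion term left out it gives a reaction energy of 21.7 kcal/mol in electronic energy between the minima at the two ends of the path at B3LYP/def2-SVP//B3LYP-D3(BJ)/def2-SVP in the gas phase. The next functional yields a reaction energy of 24.7 kcal/mol in electronic energy between the minima at the two ends of the path at M06-2X/def2-TZVP//B3LYP-D3(BJ)/def2-SVP in the gas phase. The remaining one yields a reaction energy of 26.6 kcal/mol in electronic energy between the minima at the two ends of the path at ωB97M-V/def2-TZVP//B3LYP-D3(BJ)/def2-SVP in the gas phase.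

How far does the barrier move against the geometries' own level when the functional and the basis set are changed as a pair? By the calculation, going from B3LYP-D3(BJ)/def2-SVP to M06-2X/def2-TZVP//B3LYP-D3(BJ)/def2-SVP, in electronic energy in the gas phase, raises the barrier, counted from the minimum at the reactant end of the path, by 7.1 kcal/mol. And for the other such pair, going from B3LYP-D3(BJ)/def2-SVP to ωB97M-V/def2-TZVP//B3LYP-D3(BJ)/def2-SVP, in electronic energy in the gas phase, raises the barrier, counted from the minimum at the reactant end of the path, by 8.5 kcal/mol.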